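I have the step in front of me: `c1cccc(C(N(C[CH:9]=[CH2:8])c2[c:2]cc(O)cn2)=O)c1C>>c1nc2N(C(=O)c3c(cccc3)C)C[C@H:9]([CH2:8])[c:2]2cc1O`. I look at the groups around the reacting atoms. C2 is a carbon of the pyridine ring, and it carries the radical. Its ring neighbour bears the amide nitrogen. That nitrogen also holds the allyl group and an acyl group with a methyl-substituted benzene ring. C9 is the inner alkene carbon of the allyl group, joined to the methylene on nitrogen. C8 is the terminal alkene carbon.

Now the bonds. C9-C2 forms. C8-C9 becomes a single bond. The radical sits on C8 in the product, and a new five-membered ring is fused to the pyridine ring. What happens here is an attack of an aryl radical on an allyl group that closes a five-membered ring.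

I have two questions for the transition state. How far apart are C9 and C2? How much has C8-C9 stretched? The computation gives C9-C2 at 2.31 Å in the transition state, with C8-C9 of length 1.35 Å at the transition state. I set the reactant beside that, with C8-C9 measuring 1.32 Å at the path's start. On the other side of the step I find C9-C2 measuring 1.52 Å at the product end, with C8-C9 measuring 1.49 Å at the path's product end.

Now I turn to the energy. The measure is gas-phase electronic energy, from the minimum at the start of the path. The origin of the coordinates and energies is a neural network potential named OrbMol v2. How high does the barrier lie? The computation returns a barrier that comes to 3.6 kcal/mol. Where does the step end? I get a -34.9 kcal/mol reaction energy between the two end minima. The path was followed from one starting conformer. The potential was built to copy ωB97M-V with def2-TZVPD.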